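`CO[C:6](C)=[C:4]=O.Fc1cc(F)cc([CH:8]=[O:5])c1`

A methoxy group and a methyl group sit on C6 of the ketene, while a hydrogen and a phenyl ring with two meta fluorine atoms sit on C8 of the aldehyde: `CO[C:6](C)=[C:4]=O.Fc1cc(F)cc([CH:8]=[O:5])c1>>CO[C@:6]1(C)[C:4](=O)[O:5][C@H:8]1c1cc(F)cc(F)c1`. C6 is double-bonded to C4, which also carries a double-bonded oxygen, and C8 is double-bonded to O5. The step drawn here, read from left to right, is a [2+2] cycloaddition of a ketene with a carbonyl compound to a beta-lactone. C6-C8 forms and C4-O5 forms, so a ring closes through C6, C4, O5 and C8. In the same step, C6-C4 drops to a single bond and C8-O5 drops to a single bond. The product is a lactone whose ring holds four atoms.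

The forecaster reasoned that the methoxy oxygen would make C6 more nucleophilic, which is probably mistaken, as a methoxy group pushes pi density towards the far carbon of a double bond rather than its own. It thought that the two fluorine atoms would make C8 more electrophilic. It reasoned that this supposed push, together with the pull, would ease the closure relative to an unsubstituted pair. The forecaster judged that the closure would remain hard with no catalyst and no solvent to stabilise separated charge. For the energy of the whole step, the forecaster reasoned that two new sigma bonds in place of two pi bonds would release energy. It expected the four-membered ring to give part of that energy back.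

In what follows, the level is ωB97M-V/def2-TZVP//B3LYP-D3(BJ)/def2-SVP in the gas phase and the energies are given in electronic energy, unless something else is named; a barrier is counted from the separated molecules. The calculation arrives at a 15.0 kcal/mol barrier in electronic energy above the separated molecules at ωB97M-V/def2-TZVP//B3LYP-D3(BJ)/def2-SVP in the gas phase. On the height of this saddle point, the blind forecast of 30.0 kcal/mol for the barrier in electronic energy above the separated molecules at ωB97M-V/def2-TZVP//B3LYP-D3(BJ)/def2-SVP in the gas phase lies 15.0 kcal/mol over the calculated value. The same structures can be taken through several other levels. On the geometries optimised at B3LYP-D3(BJ)/def2-SVP, the saddle point's and those of the minima on both sides, the barrier in electronic energy above the separated molecules in the gas phase comes to 8.7 kcal/mol at B3LYP-D3(BJ)/def2-SVP, 14.8 kcal/mol at B3LYP/6-31G(d), 16.0 kcal/mol at M06-2X/def2-TZVP, 8.1 kcal/mol at PBE0-D3(BJ)/def2-SVP and 15.0 kcal/mol at ωB97M-V/def2-TZVP. Each of these can then be set beside the level that supplied the geometries. For the first comparison, set against B3LYP-D3(BJ)/def2-SVP, B3LYP/6-31G(d)//B3LYP-D3(BJ)/def2-SVP raises the barrier, counted from the separated molecules, by 6.1 kcal/mol, both in electronic energy in the gas phase. In turn, set against B3LYP-D3(BJ)/def2-SVP, M06-2X/def2-TZVP//B3LYP-D3(BJ)/def2-SVP raises the barrier, counted from the separated molecules, by 7.3 kcal/mol, both in electronic energy in the gas phase. Finally, set against B3LYP-D3(BJ)/def2-SVP, PBE0-D3(BJ)/def2-SVP//B3LYP-D3(BJ)/def2-SVP moves the barrier, counted from the separated molecules, by 0.6 kcal/mol, which counts as about the same, both in electronic energy in the gas phase.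

The path leads on to the lactone. The step ends at a -35.7 kcal/mol reaction energy in electronic energy between the minima at the two ends of the path at ωB97M-V/def2-TZVP//B3LYP-D3(BJ)/def2-SVP in the gas phase. The same minima show a -30.1 kcal/mol reaction energy in electronic energy between the minima at the two ends of the path at B3LYP-D3(BJ)/def2-SVP in the gas phase. The two sides show a -42.5 kcal/mol reaction energy in electronic energy between the separate, relaxed molecules of the two sides at ωB97M-V/def2-TZVP//B3LYP-D3(BJ)/def2-SVP in the gas phase. The blind forecast of -25.0 kcal/mol for the reaction energy in electronic energy between the separate, relaxed molecules of the two sides at ωB97M-V/def2-TZVP//B3LYP-D3(BJ)/def2-SVP in the gas phase lies 17.5 kcal/mol over the calculated value.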